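When this carbonyl oxide with its two furan rings meets ethanol, which bonds change, and where along the way does the top of the climb lie?

Let us take it slowly and start from the drawing: `c1cc([C:2](c2ccoc2)=[O+:5][O-:1])co1.CC[OH:3]>>CC[O:3][C:2](c1ccoc1)(c1ccoc1)[O:5][OH:1]`. On the left, C2 carries two furan rings and is joined by a double bond to O5. Each furan ring has five ring atoms, one of them an oxygen. O5 is drawn as the positive middle atom of the chain and O1, joined to O5, as the negative end. O1 carries nothing else. In the ethanol, O3 carries an ethyl group and H3.

As drawn, from left to right, this step is an addition of the O-H bond of a single water or alcohol molecule across a carbonyl oxide, computed in the gas phase.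

Now compare the two sides atom by atom. On the right, C2 has four single bonds: to the two rings, to O3 and to O5. The ethyl group stays on O3, and H3 has moved to O1, at the end of the chain from C2 through O5. Reading off the changes, C2-O3 forms, O1-H3 forms and O3-H3 breaks, and C2-O5 drops to a single bond. Two bonds form and one breaks in the same step, and the drawing leaves open how they share the way. We will take each open matter at the moment the path reaches it.

Before we walk along it, a word on the energies: Unless something else is named, barriers are counted from the complex of the two partners and given in electronic energy, in the gas phase, at B3LYP-D3(BJ)/def2-SVP. As for the bonds, the charges are IAO charges and the bond orders are of Wiberg's kind, in the IAO basis.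

Follow H3 and the oxygens O1 and O3 along the path: the point at 3% of the stretch of the path in which the bonds change has an electronic energy at B3LYP-D3(BJ)/def2-SVP in the gas phase of 5.4 kcal/mol above the complex of the two partners, with 2.33 Å for C2-O3 (bond order 0.09), 1.73 Å for O1-H3 (0.13), 1.00 Å for O3-H3 (0.74).

Where on the way of C2-O3, O1-H3 and O3-H3 does the transition state lie? 39% of the stretch of the path in which the bonds change lies before the transition state.

How far have C2-O3, O1-H3 and O3-H3 moved there? The three forming and breaking bonds have made 37% of their change in bond order at the transition state, on average: by that measure (under 40% early, over 60% late) it is early; where it lies on the way, in per cent of the stretch, is another measure.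

The passage of H3 from O3 to O1 costs an 11.1 kcal/mol barrier at B3LYP-D3(BJ)/def2-SVP in the gas phase, in electronic energy, above the complex of the two partners. That same passage of H3 comes out as a 10.9 kcal/mol barrier at ωB97M-V/def2-TZVP//B3LYP-D3(BJ)/def2-SVP in the gas phase, in electronic energy, above the complex of the two partners.

Do O1-H3 and O3-H3 change together or one after the other? Along the path O1-H3 and O3-H3 change together.

And C2-O3, the bond to the carbon that holds both rings? At the transition state, C2-O3 and O3-H3 are about equally far along.

Along the path the bonds change in one stage.

Look once more at C2, O3 and H3: the point at 95% of the stretch of the path in which the bonds change has an electronic energy at B3LYP-D3(BJ)/def2-SVP in the gas phase of 12.7 kcal/mol below the complex of the two partners, with 1.46 Å for C2-O3 (bond order 0.90), 0.98 Å for O1-H3 (0.79), 1.80 Å for O3-H3 (0.08).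

At 95% of that stretch the path is not yet at its end: the energy there lies 7.6 kcal/mol above the minimum at the product end of the path.

For the step as a whole, the calculation gives a reaction energy of -20.3 kcal/mol at B3LYP-D3(BJ)/def2-SVP in the gas phase, in electronic energy, between the minima at the two ends of the path. For steps much like this one the more reliable ωB97M-V/def2-TZVP puts the reaction energy about 5 kcal/mol lower than B3LYP-D3(BJ)/def2-SVP does, which would make it about -25 kcal/mol for this step.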